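Question: which bonds change when `[H]/N=C(\C)OC` splits into `C=O` and `[H]/N=C\C`, how far has each come at the saddle point, and how high is the barrier?

As drawn in `[H]/N=[C:9](\C)[O:7][CH3:4]>>[O:7]=[CH2:4].[H]/N=[CH:9]\C`, C9 carries a methyl group, a double bond to an imine nitrogen and the oxygen O7. O7 in turn carries the methyl carbon C4, and H4 is one of the hydrogens on C4. Between reactant and products, C9-H4 forms, C4-H4 breaks and C9-O7 breaks. C4-O7 rises to a double bond, which gives the carbonyl group of the small product. The reacting atoms C9, O7, C4 and H4 form a ring of four atoms at the transition state.

The forecaster reasoned that a hydrogen shift in so small a ring has poor orbital overlap. It reasoned further that the hydrogen moves as a hydride onto an electron-rich carbon (a mistaken premise, as the imidate carbon C9 is electron-poor, though only weakly electrophilic), so the barrier should be very high. The forecaster thought that nitrogen and the methyl group make C9 a poor hydride acceptor in the reactant, but was probably wrong about the nitrogen, which there draws electrons from C9, while O7 is the π donor. A stretched C9-O7 was expected to give C9 some cationic character, supported by nitrogen, so that the hydride would arrive late. The forecaster argued that the oxygen must lean toward a double bond with C4 to push H4 out, so C9-O7 should be stretched substantially. The hydrogen was expected to sit between the two carbons but closer to C4. The carbon-oxygen cleavage should therefore be further along than the new carbon-hydrogen bond at the saddle point.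

The RGD1 data set gives the saddle point and the energies: electronic energies at B3LYP-D3/TZVP in the gas phase, each side as the set optimised it, each molecule on its own. Ours, on the set's geometries, are the bond orders (Wiberg, IAO basis) and the IAO charges, at B3LYP-D3(BJ)/def2-SVP. The set assigned the saddle point to this reaction with a trained classifier, and it reports no path followed from it at a DFT level.

The optimised saddle point has C9-H4 at 1.53 Å and C4-H4 at 1.28 Å and C9-O7 at 2.08 Å at the transition state. For the breaking carbon-oxygen distance, the forecast of 1.85 Å for C9-O7 was 0.23 Å too short. The forecast of 1.45 Å for C9-H4 was 0.08 Å too short, which counts as a hit. How far has each bond changed there? By bond order, C9-O7 has made 74% of its change in bond order, and C4-H4 has made 40% of its change in bond order. The oxygen side and the new bond to hydrogen: the forecast that C9-O7 would be further along than C9-H4 at the transition state holds: C9-O7 is further along than C9-H4 at the transition state; by the shares of their change, 74% for C9-O7 and 30% for C9-H4. The carbonyl bond in the making shows a bond order of 1.27 for C4-O7. Over the whole ring, the three forming and breaking bonds have made 48% of their change in bond order on average, and the saddle point is central.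

How high is the climb? The calculation finds an 83.9 kcal/mol barrier above the reactant. Against that height, the blind forecast of 70.0 kcal/mol for the barrier was 13.9 kcal/mol too low. The comparison of the two sides comes out as a 23.5 kcal/mol reaction energy. For the back reaction there is a reverse barrier above the separate products that comes to 60.4 kcal/mol.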